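Look at the step as drawn: `[O:8]([C@@:3]1(O[C@H](C(CC)=O)[C@@H]2[C@@]1(CCCC2(C)C)C)[CH2:9]CC1=C[C@H](OC)OC1=O)[C:5](=[O:4])C>>CO[C@@H]1OC(=O)C(=C1)C/[CH:9]=[C:3]1/[C@]2(C)[C@@H]([C@H](O1)C(CC)=O)C(CCC2)(C)C.[OH:4][C:5](=[O:8])C`. The reaction is a loss of acetic acid from an acetate.

What do you see on the left? The molecule contains a five-membered ring with one oxygen in it, fused to a six-membered carbon ring. C3 belongs to the oxygen-containing ring. How many groups does it carry? Four: the ring oxygen, a neighbouring ring carbon with a methyl group on it, the acetate oxygen O8, and C9. C9 is a methylene carbon bearing H9, and its chain runs through one further methylene group to a lactone ring with a methoxy group. In the acetate, C5 carries O8, the carbonyl oxygen O4 and a methyl group.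

Which bonds have to change? Two bonds break, C3-O8 and C9-H9, and one forms, O4-H9. C3-C9 becomes a double bond. In the acetic acid on the right, O8-C5 turns into a double bond and C5-O4 becomes a single bond.

That leaves open questions. How far apart are O8 and C3 in the transition state? Where does H9 stand between C9 and O4? What is the barrier?

Take the two bonds that break. The computation shows C3-O8 of length 1.47 Å at the path's start and a C9-H9 distance of 1.09 Å at the path's start. And the transition state? The computed structure has O4-H9 measuring 1.48 Å and C3-O8 at 2.71 Å and C9-H9 at 1.22 Å in the transition structure. For comparison, the acid on the right has O4-H9 measuring 0.98 Å at the path's product end.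

Now the bonds themselves: the Wiberg bond orders stem from GFN2-xTB. The carbon-oxygen bond to C3 and the two bonds to H9 carry a bond order of 0.02 for C3-O8 at the transition state, a bond order of 0.58 for C9-H9 and a bond order of 0.25 for O4-H9. Inside the acetate, you find a bond order of 1.55 for O8-C5 and a bond order of 1.38 for C5-O4. What about the carbon-carbon bond at C3? There the computation yields a bond order of 1.28 for C3-C9.

Now the climb: gas-phase free energy (298 K, 1 atm, low modes treated after Grimme) is meant, measured from the reactant-side minimum. The neural network potential OrbMol v2 supplied the energies and structures. The potential was built to copy ωB97M-V/def2-TZVPD. A small network trained on similar steps at the potential's target DFT level corrected the electronic energies. For this step you get a barrier that comes to 21.4 kcal/mol. And where does the step come out? You are left with an energy of reaction of 1.7 kcal/mol from the first minimum to the last, with the products together as one complex. A single starting conformer lies behind the barrier. The correction enters the electronic energy only, and the thermal terms are the potential's own.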